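The forecaster saw the structures, the bonds that change, the level, the medium and the question asked, and it saw no number from the calculation. The reaction as drawn is `[H]/[N:5]=[CH:4]/NC(C)=O>>CC(=O)N[C-:4]=[NH2+:5]`.

A chemist reading that drawing starts at C4. On the left, C4 carries H4, is double-bonded to N5 and is joined to the nitrogen that bears the acetyl group. N5 carries one hydrogen of its own. On the right, the former H4 sits on N5, which now has two hydrogens and a formal plus charge, while C4 has no hydrogen left and carries a formal minus charge. The drawing keeps a double line between C4 and N5, and the acetyl group and the nitrogen that bears it look the same on both sides. So the N5-H4 bond forms, the C4-H4 bond breaks, and one hydrogen crosses between two atoms that stay bonded to each other. C4, N5 and H4 are the reacting atoms, and at the transition state they form a ring of three atoms.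

The forecaster pictured a product carbon with its own lone pair and two nitrogen neighbours pushing electrons into its empty orbital. Even so, the forecaster judged that product to be a high-energy partner of the starting molecule. It reasoned that the step should be strongly uphill. The forecaster argued that the moving hydrogen would have to pass through a three-centre arrangement with poor orbital overlap. It reasoned that the carbon-hydrogen bond would be largely broken before the new nitrogen-hydrogen bond was complete. The forecaster concluded that this cost and the uphill balance should both feed into the forward barrier. The forecaster reasoned that an uphill step should give a transition state resembling the product. It expected C4-H4 to be stretched past its normal length. It expected N5-H4 to be already close to its final length. The forecaster concluded that the transition state would be late.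

Now the calculation takes over. The search ends at a saddle point with a single imaginary frequency of 1616i cm-1, and the path runs in one stage. Unless something else is named, an energy here is an electronic energy at M06-2X/def2-TZVP on geometries from B3LYP-D3(BJ)/def2-SVP in the gas phase, and a barrier is counted from the minimum at the reactant end of the path. How high is the climb? Keeping the structures of the saddle point and of the minima on both sides as B3LYP-D3(BJ)/def2-SVP gave them, the barrier in electronic energy above the minimum at the reactant end of the path in the gas phase is 83.5 kcal/mol at B3LYP-D3(BJ)/def2-SVP, 80.8 kcal/mol at ωB97M-V/def2-TZVP and 82.5 kcal/mol at M06-2X/def2-TZVP. The blind forecast of 85.0 kcal/mol for the barrier in electronic energy above the minimum at the reactant end of the path at M06-2X/def2-TZVP//B3LYP-D3(BJ)/def2-SVP in the gas phase came out 2.5 kcal/mol too high. Next comes a reaction energy in electronic energy between the minima at the two ends of the path at M06-2X/def2-TZVP//B3LYP-D3(BJ)/def2-SVP in the gas phase that comes to 30.9 kcal/mol.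

That leaves the geometry, and the bond that must break is the one to read now. The optimised structures have C4-H4 at 1.10 Å at the reactant end of the path and C4-H4 at 1.29 Å at the transition state. The forecast of 1.40 Å for C4-H4 came out 0.11 Å too long. Now the bond that must form. The computed structures show N5-H4 at 1.03 Å at the product end of the path and N5-H4 at 1.30 Å at the transition state. The forecast of 1.22 Å for N5-H4 came out 0.08 Å too short, which counts as a hit.

Lengths are one way of reading a bond, and the bonding assigned to it is another. Bond orders are Wiberg bond orders in the IAO basis and charges are IAO charges, at B3LYP-D3(BJ)/def2-SVP. The saddle point has a bond order of 0.40 for N5-H4 at the transition state, a bond order of 0.51 for C4-H4 and a bond order of 1.48 for C4-N5.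

Each atom's charge is worth reading at both places on the path. The carbon comes as C4 with a charge of 0.13 e at the reactant end of the path and C4 with a charge of -0.04 e at the transition state. The moving hydrogen comes as H4 with a charge of 0.14 e at the reactant end of the path and H4 with a charge of 0.25 e at the transition state. The nitrogen that receives it comes as N5 with a charge of -0.47 e at the reactant end of the path and N5 with a charge of -0.47 e at the transition state.

Now to the question of where the saddle point sits on the path. N5-H4 stands at 44% of its change in bond order, and C4-H4 stands at 48% of its change in bond order. On average the two forming and breaking bonds stand at 46% of their change in bond order, with a synchronicity of 0.96 at the transition state. The motion across the saddle point divides in its own way. Of the stretching of the two forming and breaking bonds in the imaginary mode, N5-H4 makes up 70%, and of the stretching of the two forming and breaking bonds in the imaginary mode, C4-H4 makes up 30%. The blind forecast that the transition state would be late does not hold: this is a central transition state.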